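`c1ccc([N+:4](=[CH2:5])[O-:3])cc1.FC(F)(F)OC[C:7]#[CH:2]`

The one position that varies in this series is the group on the methylene bound to alkyne carbon C7, and five groups are tried there: trifluoromethoxy, methoxycarbonyloxy, 3-furyl, oxazol-2-yl and methoxymethyl. The partner of every alkyne is the nitrone `[CH2:5]=[N+:4]([O-:3])c1ccccc1`, with its phenyl group on N4. The five alkynes, in the order of the groups just named, are `C#CCOC(F)(F)F`, `C#CCOC(=O)OC`, `C#CCc1ccoc1`, `C#CCc1ncco1` and `C#CCCOC`. For the trifluoromethoxy member the reaction is drawn as `c1ccc([N+:4](=[CH2:5])[O-:3])cc1.FC(F)(F)OC[C:7]#[CH:2]>>FC(F)(F)OC[C:7]1=[CH:2][CH2:5][N:4](c2ccccc2)[O:3]1`.

All five members share this bond change. Two bonds form: C5-C2 joins the methylene end of the nitrone to the terminal alkyne carbon, and O3-C7 joins the nitrone oxygen to the substituted alkyne carbon. C5-N4 drops to a single bond. C2-C7, drawn triple in the alkyne, is drawn double in the product. The formal charges of N4 and O3 in the nitrone are absent from the product, a neutral five-membered ring. At the transition state, C5, N4, O3, C7 and C2 form a ring of five atoms.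

The varied group touches none of these atoms directly. C2 carries a hydrogen in every member, and C7 carries the methylene, which lies outside the closing ring with the varied group beyond it. As drawn, the five members fall into three sets. In the trifluoromethoxy and methoxycarbonyloxy members, an oxygen atom sits directly on the methylene; it leads to a carbon with three fluorines in the first case and to a carbonyl carbon that also bears a methoxy group in the second. In the 3-furyl and oxazol-2-yl members, a carbon of a five-membered ring sits on the methylene. The 3-furyl ring is attached through a carbon with two carbon neighbours, the oxazol-2-yl ring through the carbon between its nitrogen and its oxygen. In the methoxymethyl member, a second methylene stands between the first one and the oxygen.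

How high is the barrier in each set, how far have the new bonds come at the transition state, and which other quantity goes along with the barrier? The setting, unless another is named: electronic energy, ωB97M-V/def2-TZVP//B3LYP-D3(BJ)/def2-SVP, the gas phase, with a barrier measured from the separated molecules.

The two partners with oxygen on the methylene come up for comparison here: the barrier in electronic energy above the separated molecules at ωB97M-V/def2-TZVP//B3LYP-D3(BJ)/def2-SVP in the gas phase for the trifluoromethoxy member, 6.3 kcal/mol, and that for the methoxycarbonyloxy member, 6.4 kcal/mol, are about the same. Among the ring-bearing partners, the calculation has a 7.1 kcal/mol barrier in electronic energy above the separated molecules at ωB97M-V/def2-TZVP//B3LYP-D3(BJ)/def2-SVP in the gas phase for the 3-furyl member. The oxazol-2-yl ring and the second methylene stand side by side: the barrier in electronic energy above the separated molecules at ωB97M-V/def2-TZVP//B3LYP-D3(BJ)/def2-SVP in the gas phase for the methoxymethyl member, 10.5 kcal/mol, is higher than that for the oxazol-2-yl member, 8.1 kcal/mol. The series covers a range of 4.2 kcal/mol between the lowest and the highest value of the barrier in electronic energy above the separated molecules at ωB97M-V/def2-TZVP//B3LYP-D3(BJ)/def2-SVP in the gas phase in the series. Beside that figure stands a range of 3.9 kcal/mol between the lowest and the highest value of the barrier in electronic energy above the separated molecules at B3LYP-D3(BJ)/def2-SVP in the gas phase in the series.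

Where do these saddle points lie on the path? Bond orders are Wiberg bond orders in the IAO basis, at B3LYP-D3(BJ)/def2-SVP. In the calculation, the transition state is early in all five members. How far has each new bond come? C5-C2 stands at 33% of its change in bond order at the transition state of the trifluoromethoxy member, and O3-C7 stands at 22% of its change in bond order. For the partner with the second methylene, C5-C2 stands at 34% of its change in bond order at the transition state of the methoxymethyl member, and O3-C7 stands at 23% of its change in bond order.

How evenly do the two new bonds change across the sets? The oxygen-linked pair shows a synchronicity of 0.80 at the transition state of the trifluoromethoxy member and a synchronicity of 0.86 at the transition state of the methoxycarbonyloxy member. The ring-bearing pair shows a synchronicity of 0.84 at the transition state of the 3-furyl member and a synchronicity of 0.84 at the transition state of the oxazol-2-yl member. Beside these stands a synchronicity of 0.81 at the transition state of the methoxymethyl member.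

Now the reaction energies. Closure of the ring gives a reaction energy for the trifluoromethoxy member of -57.1 kcal/mol in electronic energy between the separate, relaxed molecules of the two sides at ωB97M-V/def2-TZVP//B3LYP-D3(BJ)/def2-SVP in the gas phase. Next to it comes a reaction energy for the methoxycarbonyloxy member of -58.3 kcal/mol in electronic energy between the separate, relaxed molecules of the two sides at ωB97M-V/def2-TZVP//B3LYP-D3(BJ)/def2-SVP in the gas phase. The ring-bearing partners give a reaction energy for the 3-furyl member of -57.6 kcal/mol in electronic energy between the separate, relaxed molecules of the two sides at ωB97M-V/def2-TZVP//B3LYP-D3(BJ)/def2-SVP in the gas phase. Beside it stands a reaction energy for the oxazol-2-yl member of -56.6 kcal/mol in electronic energy between the separate, relaxed molecules of the two sides at ωB97M-V/def2-TZVP//B3LYP-D3(BJ)/def2-SVP in the gas phase. The partner with the second methylene gives a reaction energy for the methoxymethyl member of -53.6 kcal/mol in electronic energy between the separate, relaxed molecules of the two sides at ωB97M-V/def2-TZVP//B3LYP-D3(BJ)/def2-SVP in the gas phase.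

Does the reaction energy go along with the barrier here?

Among the five members, in every pair that differs in both, the lower barrier in electronic energy above the separated molecules at ωB97M-V/def2-TZVP//B3LYP-D3(BJ)/def2-SVP in the gas phase goes with the lower reaction energy between the separate, relaxed molecules of the two sides; in one further pair the barrier differs though the reaction energy does not.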